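`CC(=O)/[CH:8]=[N+:6](/C)[O-:7].CO/[CH:1]=[CH:5]/C>>CO[C@H:1]1[C@H:8](C(C)=O)[N:6](C)[O:7][C@@H:5]1C`

`CC(=O)/[CH:8]=[N+:6](/C)[O-:7].CC/[CH:1]=[CH:5]/C>>CC[C@@H:1]1[C@@H:8](C(C)=O)[N:6](C)[O:7][C@H:5]1C`

The pair shown is made of two reactions of a single class: each time, from left to right as drawn, a 1,3-dipolar cycloaddition of a nitrone to an alkene.

One group separates the two reactions: the methoxy group on C1 of the methoxy member stands as an ethyl group on C1 of the ethyl member. The left-hand side of each reaction holds two separate molecules. One of them, the same in both members, is the nitrone: C8, bearing an acetyl group, is doubly bonded to N6, and N6 carries a methyl group and O7, with a formal positive charge on N6 and a formal negative charge on O7. The other is an alkene, with C1 doubly bonded to C5 and a methyl group on C5. The right-hand side of each reaction holds one uncharged molecule with a ring of five atoms. Around that ring run C1, C8, N6, O7 and C5. The right-hand side has two bonds that the left-hand side lacks: C8-C1 forms, and O7-C5 forms. C8-N6 drops to a single bond, and C1-C5 drops to a single bond. The varied group sits on C1, an atom whose bonds change, on both sides: at the left on an alkene carbon, at the right on the ring carbon bonded to C8 and C5.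

A difference of 1.0 kcal/mol or less is too close to call; above that, the lower reaction energy is the more negative or less positive one; the structures of reactants and products were optimised once, at B3LYP-D3(BJ)/def2-SVP, and both levels use them; one definition serves both members: right-hand side less left-hand side, taken between the separate, relaxed molecules of the two sides; what is compared throughout is the electronic reaction energy in the gas phase.

At B3LYP-D3(BJ)/def2-SVP the reaction energy of the methoxy member is -26.6 kcal/mol and that of the ethyl member -29.0 kcal/mol: the ethyl member is lower in reaction energy by 2.4 kcal/mol.

The methoxy member has a reaction energy of -33.2 kcal/mol at ωB97M-V/def2-TZVP, the ethyl member one of -34.9 kcal/mol, so that the ethyl member lies 1.7 kcal/mol lower.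

Subtracting the methoxy member's reaction energy from the ethyl member's gives the energy of a formal exchange: the ethyl member's reaction forwards, the methoxy member's backwards.

As the level changes, the methoxy member's reaction energy shifts by -6.6 kcal/mol, the ethyl member's by -5.9 kcal/mol; the difference between the two changes by 0.7 kcal/mol, from -2.4 kcal/mol to -1.7 kcal/mol.

In this class, where 534 pairs of 643 reactions are counted, signs aside, the median is 3.7 kcal/mol for a reaction energy's shift and 0.8 kcal/mol for a difference's change, and 1.6 kcal/mol bounds the change in eight pairs out of ten; a lower member is named at B3LYP-D3(BJ)/def2-SVP in 385 pairs; at ωB97M-V/def2-TZVP that member stays lower in 341, gives way in 1, and the call is too close in 43; this pair is one of the pairs counted for the class.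

On a further pair from this class, the difference at B3LYP-D3(BJ)/def2-SVP serves as the estimate at ωB97M-V/def2-TZVP, to within 1.6 kcal/mol eight times out of ten; the ranking is kept in 341 of 385 ranked pairs; for a single reaction energy the median shift is 3.7 kcal/mol: at least twice a difference's 0.8 kcal/mol; the counts compare one setting with the other and give no verdict on either level.

In this pair the difference changes by 0.7 kcal/mol, within the rule's 1.6 kcal/mol; at B3LYP-D3(BJ)/def2-SVP as at ωB97M-V/def2-TZVP, the lower reaction energy belongs to the ethyl member.

How often such an estimate holds was counted on some computed cases of the class; for further cases it may hold less often.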